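`C[C:5]([CH3:9])=[CH:8]/[CH:2]=[N:3]/c1ccc(C#N)cc1>>C[C:5](=[CH2:9])/[CH:8]=[CH:2]\[NH:3]c1ccc(C#N)cc1`

`C[C:5]([CH3:9])=[CH:8]/[CH:2]=[N:3]/C1CC1>>C[C:5](=[CH2:9])/[CH:8]=[CH:2]\[NH:3]C1CC1`

As drawn, from left to right, either reaction is a [1,5] sigmatropic shift of hydrogen from a methyl group, cis to the imine carbon and facing the lone pair of nitrogen, to the nitrogen of a 1-azadiene, giving a dienamine.

The single change between the two structures is the group on N3: a 4-cyanophenyl group in the 4-cyanophenyl member and a cyclopropyl group in the cyclopropyl member. The cyclopropyl group is a saturated ring of three carbon atoms; the 4-cyanophenyl group is a benzene ring of six carbon atoms that bears a cyano group opposite its point of attachment. The rest of the two reactants is identical. N3 is doubly bonded to C2, C2 is joined to C8, and C8 is doubly bonded to C5. C5 carries two methyl groups, and the carbon of one of them, C9, holds the migrating hydrogen H9. In the 4-cyanophenyl member and the cyclopropyl member alike, the H9-N3 bond forms and the H9-C9 bond breaks. C9-C5 rises to a double bond, C8-C2 rises to a double bond, C5-C8 drops to a single bond and C2-N3 drops to a single bond. The changed group sits directly on N3, an atom that gains a bond. Each product is a dienamine: N3 carries the former H9, C2 and the changed group, C9 is a terminal methylene carbon, the other methyl group stays on C5, and C5 and N3 stand cis across the C8-C2 double bond.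

Every barrier below is an electronic energy at B3LYP-D3(BJ)/def2-SVP; the zero of both barriers is the reactant at its lowest located minimum; each structure is the one optimised in the gas phase, with the solvent model added by a single-point calculation; at 1.0 kcal/mol or less a gap counts as too close to call.

The 4-cyanophenyl member's barrier stands at 24.9 kcal/mol and the cyclopropyl member's at 28.6 kcal/mol in the gas phase; the 4-cyanophenyl member's is the lower by 3.7 kcal/mol.

In a conductor-like polarizable continuum model of acetonitrile one finds a barrier of 24.9 kcal/mol for the 4-cyanophenyl member and of 30.0 kcal/mol for the cyclopropyl member; the 4-cyanophenyl member's is the lower by 5.1 kcal/mol.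

Set against the gas phase, the conductor-like model of acetonitrile moves the 4-cyanophenyl member's barrier by 0.0 kcal/mol and the cyclopropyl member's by +1.4 kcal/mol: the gap (the cyclopropyl member's barrier less the 4-cyanophenyl member's) goes from +3.7 kcal/mol to +5.1 kcal/mol and so moves by 1.4 kcal/mol.

For the 163 pairs counted in this class, which 135 reactions make up, barriers move by 0.5 kcal/mol in the median, gaps by 0.4 kcal/mol, each taken without its sign; in eight of ten pairs the gap moves by 1.0 kcal/mol at most; of the 91 pairs with a called gap in the gas phase the order is the same in the conductor-like model of acetonitrile for 85, the other way round for none and too close to call for 6; this pair is among those counted.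

As for a further pair of this class, take the gap in the gas phase as the estimate of the gap in the conductor-like model of acetonitrile, usually to within 1.0 kcal/mol; the barriers themselves move somewhat further: 0.5 kcal/mol in the median against 0.4 kcal/mol, less than twice as far; the 1.0 kcal/mol comes from the spread of the gaps' moves and says nothing of the error of the continuum model.

For this pair the gap's move is 1.4 kcal/mol: beyond the 1.0 kcal/mol that covers eight cases of ten; the pair's order holds: the 4-cyanophenyl member has the lower barrier in the gas phase and in the conductor-like model of acetonitrile.

How often such an estimate holds was counted on some computed cases of the class; for further cases it may hold less often.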